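`CC(=O)OCC[S:3]C.C[CH2:4][Br:2]`

Own notes, for later. Start with the groups. S3 carries a methyl group and a two-carbon chain that ends at the oxygen of an ester group. C4 is a methylene carbon with a methyl group and Br2 on it.

As drawn: `CC(=O)OCC[S:3]C.C[CH2:4][Br:2]>>CC(=O)OCC[S@@+:3](C)[CH2:4]C.[Br-:2]`.

The bonds to watch: S3-C4 forms and C4-Br2 breaks. S3 is neutral on the left and carries a formal positive charge on the right, and Br2 ends up as a bromide anion.

As drawn, from left to right, this step is a bimolecular alkylation of a sulfide by an alkyl halide to a sulfonium salt.

What should happen, going by the structures alone? The forecaster expected S3 to attack C4 from the side opposite Br2. It reasoned that the ester group would weaken the sulfur lone pair a little but leave the character of the attack unchanged. The forecaster judged that a primary carbon would offer no carbocation stabilisation to push the step toward ionisation. The forecaster concluded that the path should run in one stage through a single saddle, with bond forming and bond breaking coupled. The forecaster judged the height of the barrier from the soft sulfur, the primary carbon and the good leaving group in a polar medium. It argued that ionic products should place the transition state centrally. It thought that a heavy and polarizable leaving group would have C4-Br2 change before S3-C4.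

Now the path itself. For the energies, unless something else is named, an energy here is an electronic energy at B3LYP-D3(BJ)/ma-def2-SVP (with p functions on hydrogen) in a conductor-like polarizable continuum model of acetonitrile, and a barrier is counted from the complex of the two partners; the geometries were optimised in that medium too. For the bonds, bond orders are Wiberg bond orders in the IAO basis and charges are IAO charges.

Where does the transition state lie? The transition state lies at 48% of the stretch of the path in which the bonds change. The two bonds to read there are S3-C4 and C4-Br2: at 48% of the stretch of the path in which the bonds change the electronic energy at B3LYP-D3(BJ)/ma-def2-SVP (with p functions on hydrogen) in a conductor-like polarizable continuum model of acetonitrile is 15.3 kcal/mol above the complex of the two partners, with S3-C4 at 2.52 Å (bond order 0.37), C4-Br2 at 2.56 Å (0.43). The blind forecast that the transition state would be central holds: judged by how far the bond changes have come at the transition state, 47% on average (under 40% early, over 60% late), the transition state is central; the per cent of the stretch says where it lies on the way, which is another measure.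

How high is the barrier? The calculation gives a 20.9 kcal/mol barrier in electronic energy above the complex of the two partners at ωB97M-V/def2-TZVP//B3LYP-D3(BJ)/ma-def2-SVP (with p functions on hydrogen) in a conductor-like polarizable continuum model of acetonitrile. Beside it stands a 15.3 kcal/mol barrier in electronic energy above the complex of the two partners at B3LYP-D3(BJ)/ma-def2-SVP (with p functions on hydrogen) in a conductor-like polarizable continuum model of acetonitrile. The blind forecast of 22.0 kcal/mol for the barrier in electronic energy above the complex of the two partners at B3LYP-D3(BJ)/ma-def2-SVP (with p functions on hydrogen) in a conductor-like polarizable continuum model of acetonitrile lies 6.7 kcal/mol over the calculated value.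

Next stop on the way down the far side, same two bonds, S3-C4 and C4-Br2: at 76% of the stretch of the path in which the bonds change the electronic energy at B3LYP-D3(BJ)/ma-def2-SVP (with p functions on hydrogen) in a conductor-like polarizable continuum model of acetonitrile is 9.9 kcal/mol above the complex of the two partners, with S3-C4 at 2.22 Å (bond order 0.70), C4-Br2 at 2.82 Å (0.15). At 76% of that stretch the path is not yet at its end: the energy there lies 19.4 kcal/mol above the minimum at the product end of the path. The step as a whole comes with a reaction energy of -9.5 kcal/mol in electronic energy between the minima at the two ends of the path at B3LYP-D3(BJ)/ma-def2-SVP (with p functions on hydrogen) in a conductor-like polarizable continuum model of acetonitrile.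

The blind forecast that the path would run in one stage holds: along the path the bonds change in one stage. As for the sequence of the two bonds, the forecast that C4-Br2 would change before S3-C4 along the path has the numbers leaning its way: the bond orders put C4-Br2 ahead, though the lead is not wide enough on every measure for a firm call.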